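Study note on one ring closure, for later. The forecaster could see the two structures, the bonds that change, the level, the medium and what was being asked. It could see no number from the calculation, so no energy, no length and no bond order.

Here is the reaction as drawn: `c1ccc([C:2]#[N+:1][CH2-:4])cc1.C/[CH:5]=[CH:6]\CC#N>>C[C@H:5]1[C:2](c2ccccc2)=[N:1][CH2:4][C@H:6]1CC#N`.

As drawn, from left to right, this step is a 1,3-dipolar cycloaddition of a nitrile ylide to an alkene.

Partner A is `[CH2-:4][N+:1]#[C:2]c1ccccc1`, which bears N1, C2 and C4, and partner B is `C/[CH:5]=[CH:6]\CC#N`, which bears C5 and C6.

Reading off the drawing: in partner A, C2 carries the phenyl ring and N1 links it to the methylene carbon C4. In partner B, C5 carries the methyl group and C6 the cyanomethyl group, and the two groups sit cis across the double bond. C2-C5 and C4-C6 are the two bonds that form, N1-C2 drops from a triple to a double bond, and C5-C6 drops to a single bond. The product is drawn with a five-membered ring.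

Now the forecaster's line of thought, kept apart from the results. The forecaster reasoned that partner A would be an electron-rich dipole with its high-lying occupied orbital concentrated on C4, a placement that is probably mistaken, as in such a nitrile ylide that orbital is usually taken to be largest on the nitrile carbon, C2. It reasoned that partner B would offer a mediocre acceptor orbital with its cyano group held a methylene away from C6. The forecaster expected the reactive partner A to keep the barrier down and the weak acceptor to push it up. It expected the cis groups on C5 and C6 to add some cost as well. It reasoned that the freedom lost in joining two molecules would add to the free-energy barrier.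

On the lengths, the forecaster expected C4 to lead. It reasoned that C4-C6 would be the shorter forming bond, reaching a C6 made slightly more electrophilic by the nearby cyano group. C2-C5 should lag behind, joining the phenyl-bearing carbon to the methyl-bearing carbon. The forecaster judged that a very reactive dipole and a strongly exothermic step should give an early transition state. It pictured both forming bonds still long at that point.

Now to the calculation, beginning with the conventions. Unless something else is named, an energy here is a free energy (harmonic, 1 M) at M06-2X/def2-TZVP on geometries from B3LYP-D3(BJ)/def2-SVP in the gas phase and a barrier is counted from the separated molecules.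

Next, the height of the climb. In the calculation, one set of structures, the saddle point and the minima on both sides as optimised at B3LYP-D3(BJ)/def2-SVP, gives a barrier in free energy (harmonic, 1 M) above the separated molecules in the gas phase of 14.4 kcal/mol at B3LYP-D3(BJ)/def2-SVP, 13.2 kcal/mol at B3LYP-D3(BJ)/6-31G(d), 15.2 kcal/mol at M06-2X/6-31G(d), 18.0 kcal/mol at ωB97M-V/def2-TZVP and 18.0 kcal/mol at M06-2X/def2-TZVP. The blind forecast of 21.0 kcal/mol for the barrier in free energy (harmonic, 1 M) above the separated molecules at M06-2X/def2-TZVP//B3LYP-D3(BJ)/def2-SVP in the gas phase proved 3.0 kcal/mol too high. The overall step comes with a reaction energy of -55.8 kcal/mol between the separate, relaxed molecules of the two sides, in free energy (harmonic, 1 M) at M06-2X/def2-TZVP//B3LYP-D3(BJ)/def2-SVP in the gas phase.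

Then the saddle point itself, which has a single imaginary frequency of 333i cm-1. In the motion across it, C2-C5 makes up 38% of the stretching of the two forming bonds in the imaginary mode, and C4-C6 makes up 62% of the stretching of the two forming bonds in the imaginary mode.

Now the two forming bonds, one end of the ring at a time. The end that joins the phenyl-bearing carbon to the methyl-bearing carbon has a C2-C5 distance of 2.33 Å at the transition state. The forecast of 2.42 Å for C2-C5 proved 0.09 Å too long, which counts as a hit. The other end, at the methylene carbon, has a C4-C6 distance of 2.56 Å. The forecast of 2.20 Å for C4-C6 proved 0.36 Å too short. For scale, the finished ring has a C2-C5 distance of 1.53 Å at the product end of the path and a C4-C6 distance of 1.55 Å.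

What does it cost to bring the partners into that shape? The electronic distortion energy of partner B at B3LYP-D3(BJ)/def2-SVP in the gas phase, 6.1 kcal/mol, is smaller than that of partner A, 10.9 kcal/mol. Between the two partners stands an electronic interaction energy of -15.1 kcal/mol between the two distorted partners at the transition state at B3LYP-D3(BJ)/def2-SVP in the gas phase.

The frontier orbitals of the separated partners are worth a line in these notes. The gap from the HOMO of partner A to the LUMO of partner B at B3LYP-D3(BJ)/def2-SVP, 5.2 eV, is smaller than the gap from the HOMO of partner B to the LUMO of partner A at B3LYP-D3(BJ)/def2-SVP, 5.8 eV.

Last question: how far have the bonds come at the saddle point? The bond orders are of Wiberg's kind, in the IAO basis and the charges are IAO charges, at B3LYP-D3(BJ)/def2-SVP. The two new bonds stand with C2-C5 with a bond order of 0.26 at the transition state and C4-C6 with a bond order of 0.23. Of the bonds already in place, the structure carries C5-C6 with a bond order of 1.64 and C4-N1 with a bond order of 1.45. The two forming bonds have made 25% of their change in bond order on average. Set side by side, C2-C5 and C4-C6 are about equally far along at the transition state, with a synchronicity of 0.94 at the transition state. Along the whole route, the path has a single stage. The blind forecast that the transition state would be early holds: this is an early transition state.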